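`C1C[C:8]([CH3:1])=[C:2]([N-:10][N+:4]#[C:6]C2OCCO2)C1`

Two bonds are your business today, H1-C6 and H1-C1, and the reaction as drawn shows you both: `C1C[C:8]([CH3:1])=[C:2]([N-:10][N+:4]#[C:6]C2OCCO2)C1>>C1C[C:8](=[CH2:1])/[C:2](=[N:10]\[N:4]=[CH:6]\C2OCCO2)C1`. H1-C6 forms and H1-C1 breaks. As we go, keep one convention in mind: the bond orders are of Wiberg's kind, in the IAO basis.

Read the left side with me. H1 sits on C1, the methyl carbon, and C1 is attached to C8. C8 is double-bonded to C2, and C2 carries N10. N10 is joined to N4, and N4 is triply bonded to C6, which bears the ring with two oxygens. N10 has the formal negative charge and N4 the formal positive one. C6 has no hydrogen on this side.

Now the right side. The former H1 sits on C6, and the formal charges are gone. C1-C8 rises to a double bond. C8-C2 drops to a single bond. C2-N10 rises to a double bond. N4-C6 stands double here, where the left side has it triple. The carbon ring has five members on both sides, and so does the ring with the two oxygens.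

Write the chain out on your page: C1, C8, C2, N10, N4, C6. H1 leaves one end of this chain and arrives at the other. As drawn, from left to right, this step is a [1,6] shift of hydrogen from a methyl group, cis to the dipole on the far carbon of the vinyl group, to the nitrile carbon of an N-vinyl nitrile imine, giving an azine. This shift is one of two rival steps of this nitrile imine, and this calculation does not show it to beat the other, ring closure to a 4H-pyrazole.

Two things stay open for our walk: the place of the transition state on the path and the height of the climb. Now we walk, with energies at hand: what follows is electronic energy at B3LYP-D3(BJ)/def2-SVP in the gas phase, with each barrier counted from the minimum at the reactant end of the path, wherever nothing else is named. The path has a single stage.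

Keep your eye on H1 and on its neighbours C1 and C6. Once 5% of the stretch of the path in which the bonds change lies behind, the electronic energy at B3LYP-D3(BJ)/def2-SVP in the gas phase has come to 10.7 kcal/mol above the minimum at the reactant end of the path; H1-C6 measures 1.98 Å (bond order 0.05), H1-C1 measures 1.11 Å (0.89).

Next, the top of the climb. Where does the transition state lie? The transition state is reached at 54% of the stretch of the path in which the bonds change. And how high is it? The calculation gives a 23.8 kcal/mol barrier above the minimum at the reactant end of the path, in electronic energy at B3LYP-D3(BJ)/def2-SVP in the gas phase. Beside it stands a 24.7 kcal/mol barrier above the minimum at the reactant end of the path, in electronic energy at ωB97M-V/def2-TZVP//B3LYP-D3(BJ)/def2-SVP in the gas phase. Early or late, then? Early or late is judged here by the bond orders: on average the two forming and breaking bonds have come 51% of their way at the transition state (early under 40%, late over 60%), which makes it central; the place on the way, in per cent of the stretch, is a second measure.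

Now look again at H1 between C6 and C1. Once 73% of the stretch of the path in which the bonds change lies behind, the electronic energy at B3LYP-D3(BJ)/def2-SVP in the gas phase has come to 17.7 kcal/mol above the minimum at the reactant end of the path; H1-C6 measures 1.13 Å (bond order 0.78), H1-C1 measures 1.72 Å (0.13). The point at 73% of that stretch is not the path's end: its energy stands 40.3 kcal/mol above the minimum at the product end of the path. The step as a whole has a -22.6 kcal/mol reaction energy between the minima at the two ends of the path, in electronic energy at B3LYP-D3(BJ)/def2-SVP in the gas phase.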